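Question: for the rearrangement `CC(C)[C@@H:1]([O:2][CH:6]=[CH2:8])[CH:9]=[CH2:3]>>CC(C)/[CH:1]=[CH:9]\[CH2:3][CH2:8][CH:6]=[O:2]`, what does "the barrier" mean once the kind of energy, the starting point and the level of theory are each named?

Read the drawn structures. C1 carries an isopropyl group, a hydrogen, the ether oxygen O2 and the vinyl group made of C9 and C3. O2 in turn carries a second vinyl group, made of C6 and C8. The two methylene ends are C3 and C8. In the product C8-C3 forms and O2-C1 breaks. C6-O2 rises to a double bond, and so does C1-C9. C8-C6 drops to a single bond, and so does C9-C3. The six reacting atoms form a ring at the transition state, in a chair shape. One molecule goes in and one comes out, an aldehyde with an isopropyl group on its alkene.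

How high is this saddle point, and how does the number depend on what is counted? A convention comes before any energy: unless something else is named, an energy here is an electronic energy at M06-2X/def2-TZVP on geometries from B3LYP-D3(BJ)/def2-SVP in the gas phase, and a barrier is counted from the reactant at its lowest located minimum. At this level the calculation gives a barrier of 33.5 kcal/mol.

Zero-point energy is the vibrational energy that a molecule keeps in its lowest state. With it the calculation gives a barrier of 32.6 kcal/mol in electronic energy with zero-point energy. Enthalpy adds the thermal energy of motion at the chosen temperature. Here going from electronic energy to enthalpy lowers the barrier by 1.5 kcal/mol. Free energy adds the entropy term, with every vibration treated as a harmonic oscillator. The result is a barrier of 33.8 kcal/mol in free energy (harmonic, 1 atm) above the reactant at its lowest located minimum at M06-2X/def2-TZVP//B3LYP-D3(BJ)/def2-SVP in the gas phase.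

The soft vibrations can be handled another way. After Grimme, the entropy of each vibration is a blend of a harmonic oscillator's and a free rotor's, and the softer the vibration, the more of the rotor goes into it; zero-point energy and enthalpy stay harmonic. The standard state then sets the concentration to which the free energy refers. With both choices made, this level gives a barrier of 33.4 kcal/mol in free energy (low modes after Grimme, 1 M) above the reactant at its lowest located minimum at M06-2X/def2-TZVP//B3LYP-D3(BJ)/def2-SVP in the gas phase.

From where is the climb counted? The path itself ends in a minimum of its own on the reactant side. Counted from there, the calculation gives a barrier of 30.5 kcal/mol in electronic energy above the minimum at the reactant end of the path at M06-2X/def2-TZVP//B3LYP-D3(BJ)/def2-SVP in the gas phase.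

What do other levels give on the same geometry? Set side by side, the same saddle point gives a barrier in electronic energy above the reactant at its lowest located minimum of 27.0 kcal/mol at B3LYP-D3(BJ)/def2-SVP, 35.0 kcal/mol at M06-2X/def2-SVP, 29.8 kcal/mol at PBE0-D3(BJ)/def2-SVP, 34.3 kcal/mol at ωB97M-V/def2-SVP and 33.5 kcal/mol at M06-2X/def2-TZVP.

What does a surrounding medium do? For the first continuum, going from the gas phase to a conductor-like polarizable continuum model of toluene at B3LYP-D3(BJ)/def2-SVP moves the barrier by 0.6 kcal/mol, which counts as about the same. For the second, going from the gas phase to a conductor-like polarizable continuum model of acetonitrile at B3LYP-D3(BJ)/def2-SVP lowers the barrier by 1.2 kcal/mol.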